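`C[C@@H:3]1[CH:5]=[C:7](c2ncco2)[CH2:2][C:4]1=[O:8]`

Five ring atoms carry this step. C4 is the carbonyl carbon, with O8 doubly bonded to it, and its two ring neighbours differ. C3 bears a methyl group and one hydrogen and is a stereocentre, whereas C2 is a plain methylene. C3 is joined to C5 and C2 is joined to C7, and the double bond between C5 and C7 lies across the ring from C4. C5 bears one hydrogen. C7 carries an oxazole ring, attached through the carbon that stands between the nitrogen and the oxygen of that ring.

The step as drawn is `C[C@@H:3]1[CH:5]=[C:7](c2ncco2)[CH2:2][C:4]1=[O:8]>>C/[CH:3]=[CH:5]/[C:7](c1ncco1)=[CH2:2].[C-:4]#[O+:8]`.

The step drawn here, read from left to right, is a cheletropic loss of carbon monoxide from a cyclic ketone to a diene.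

Comparing the two sides of the arrow, two bonds break, C3-C4 and C2-C4, so C4 leaves with O8 as carbon monoxide. C3-C5 rises to a double bond, C7-C2 rises to a double bond, C4-O8 rises to a triple bond, and C5-C7 drops to a single bond. The four carbons that stay form a chain with two double bonds. The methyl group remains on C3, the oxazole ring remains on C7, and C2 becomes a methylene end.

The forecaster expected one stage, with a single transition state and no intermediate. The two bonds to C4 were expected to differ. The forecaster reasoned that the bond from C4 to the more substituted C3 would be the weaker one. It reasoned that radical or allylic character would sit better on C3. It argued that the oxazole on C7 would delocalise electron density toward C3. C3-C4 was therefore expected to lengthen ahead of C2-C4 within that single stage. The forecaster reasoned that the barrier would carry the cost of two broken bonds, and that the gain in conjugation and the strength of the carbon monoxide triple bond would be realised only late on. The forecaster thought that the product-like delocalisation and the departing fragment would develop gradually. The transition state should then sit past the midpoint with both breaking bonds already long. The forecaster concluded that the transition state would be late.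

Now the path itself, from the reactant end onward. Barriers are counted from the minimum at the reactant end of the path; unless something else is named they are given in electronic energy, in the gas phase, at B3LYP-D3(BJ)/def2-SVP. Bond orders are Wiberg bond orders in the IAO basis and charges are IAO charges.

On the climb, the two bonds to C4 are the ones to watch: at 50% of the stretch of the path in which the bonds change the electronic energy at B3LYP-D3(BJ)/def2-SVP in the gas phase is 49.0 kcal/mol above the minimum at the reactant end of the path, with C3-C4 at 2.23 Å (bond order 0.41), C2-C4 at 1.84 Å (0.65).

Where does the top of the path lie? The transition state comes at 57% of the stretch of the path in which the bonds change. The blind forecast that the transition state would be late does not hold: judged by how far the bond changes have come, the transition state is central.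

How high is that top? The calculation arrives there at a barrier in electronic energy above the minimum at the reactant end of the path at B3LYP-D3(BJ)/def2-SVP in the gas phase that comes to 50.5 kcal/mol. Beside it stands a barrier in electronic energy above the minimum at the reactant end of the path at ωB97M-V/def2-TZVP//B3LYP-D3(BJ)/def2-SVP in the gas phase that comes to 53.4 kcal/mol. In terms of height, the blind forecast of 45.0 kcal/mol for the barrier in electronic energy above the minimum at the reactant end of the path at B3LYP-D3(BJ)/def2-SVP in the gas phase lies 5.5 kcal/mol under the calculated value.

As for the shape of the path, the blind forecast that the path would run in one stage holds: the path runs in one stage.

How do the two bonds to C4 stand against each other along the path? C3-C4 is half changed at 45% of the stretch of the path in which the bonds change, and C2-C4 is half changed at 58% of that stretch. The blind forecast that C3-C4 would change before C2-C4 along the path has the numbers leaning in its favour: they put C3-C4 ahead, though not by enough on every measure for a firm call.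

The next place to look is the distance of C4 from its two ring neighbours: at 98% of the stretch of the path in which the bonds change the electronic energy at B3LYP-D3(BJ)/def2-SVP in the gas phase is 34.7 kcal/mol above the minimum at the reactant end of the path, with C3-C4 at 2.71 Å (bond order 0.05), C2-C4 at 2.62 Å (0.07).

At 98% of that stretch the path is not yet at its end: the energy there lies 7.3 kcal/mol above the minimum at the product end of the path. The step comes with a 27.4 kcal/mol reaction energy in electronic energy between the minima at the two ends of the path at B3LYP-D3(BJ)/def2-SVP in the gas phase.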